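Here is today's case, so copy it down: `CC[CH:8]=[N+:7]=[N-:2].CN(C)[C:6]#[C:4]C>>CC[C@H:8]1[N:7]=[N:2][C:6](N(C)C)=[C:4]1C`. To the forecaster, both reactants looked electron-rich. As drawn, from left to right, this step is a 1,3-dipolar cycloaddition of a diazo compound to an alkyne. Partner A is `CC[CH:8]=[N+:7]=[N-:2]`, which bears N2, N7 and C8, and partner B is `C[C:4]#[C:6]N(C)C`, which bears C4 and C6.

Now read the drawing with me, the way you do with no computer at hand. What do you see in partner A? C8 carries an ethyl group and one hydrogen. It is joined to N7, which in turn is joined to the terminal N2. N7 bears a formal positive charge and N2 a formal negative one. And partner B? Its triple bond runs between C4, which bears a methyl group, and C6, which bears the dimethylamino group.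

Which bonds have to form? The drawing tells you: C8-C4 forms and N2-C6 forms. Those two new bonds close a ring of five atoms in the product, running C8, N7, N2, C6, C4. In that ring the drawn product has a double bond between N7 and N2 and another between C6 and C4.

So much you can read off. What did the forecaster make of it? The forecaster reasoned that the dimethylamino group would push electron density onto the remote carbon C4. That push should make C4 strongly nucleophilic and should leave C6 the electrophilic carbon. The forecaster thought of C8 as the end of the diazo group with the largest nucleophilic coefficient. The forecaster expected the strongest overlap between C4 and C8.

And the other new bond? The forecaster reasoned that C6 would accept a bond from N2 poorly until charge had built up on it. C8-C4 should therefore be the short one of the two forming bonds at the transition state, and N2-C6 should be the long one.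

How high should the barrier be? The forecaster judged the orbital match to be only moderate because both partners looked electron-rich. It judged the polarised triple bond to be very reactive, and it judged the ring closure to be strongly exothermic. The forecaster expected the barrier above the complex of the two partners to reflect both judgements. And the look of the transition state? The forecaster inferred an early transition state from the strong exothermicity and the long forming bonds.

Now open the calculation. How many stages does the path have? The path has a single stage. The transition state of this step carries a single imaginary frequency of 449i cm-1. What moves in that mode? Of the stretching of the two forming bonds in the imaginary mode, C8-C4 makes up 59%.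

Now the geometry of the new ring. Take C8-C4: the optimised structure has C8-C4 at 2.23 Å at the transition state; the forecast of 2.25 Å for C8-C4 proved 0.02 Å too long, which counts as a hit. On the nitrogen side of the ring, the calculation finds N2-C6 at 2.45 Å. The forecast of 2.75 Å for N2-C6 proved 0.30 Å too long. Where do the two bonds end up? The product carries C8-C4 at 1.50 Å at the product end of the path and N2-C6 at 1.43 Å.

For the next question you need a convention: charges are IAO charges and bond orders are Wiberg bond orders in the IAO basis, at B3LYP-D3(BJ)/def2-SVP. The transition state has a C8-C4 bond order of 0.30 at the transition state and an N2-C6 bond order of 0.21. Among the bonds already present, the same structure shows a C8-N7 bond order of 1.31, a C4-C6 bond order of 2.42 and an N7-N2 bond order of 2.23. How far along is the step, then? On average the two forming bonds stand at 25% of their change in bond order. The blind forecast that the transition state would be early holds: the saddle point is early.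

Energy comes at the end of today's walk through the case. Energies are given in electronic energy at M06-2X/def2-TZVP//B3LYP-D3(BJ)/def2-SVP in the gas phase and a barrier is counted from the complex of the two partners, unless something else is named. The ring closure comes with a -52.0 kcal/mol reaction energy at M06-2X/def2-TZVP//B3LYP-D3(BJ)/def2-SVP in the gas phase, in electronic energy, between the minima at the two ends of the path. And how high is the pass on the way there? The climb comes out as a barrier of 24.8 kcal/mol at M06-2X/def2-TZVP//B3LYP-D3(BJ)/def2-SVP in the gas phase, in electronic energy, above the complex of the two partners. The blind forecast of 16.0 kcal/mol for the barrier in electronic energy above the complex of the two partners at M06-2X/def2-TZVP//B3LYP-D3(BJ)/def2-SVP in the gas phase proved 8.8 kcal/mol too low.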